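As drawn, `C=[C:1]=[C:4](C)[N:8](C)[C:9](N)=O` is an allene whose central carbon C1 is doubly bonded to an unsubstituted methylene end on one side and to C4 on the other. C4 bears a methyl group and the nitrogen N8. N8 in turn carries a methyl group of its own and the carbonyl carbon C9, and C9 holds an amino group beside its oxygen. In the product `C=[C:1]([C:9](N)=O)/[C:4](C)=[N:8]/C` the whole carbamoyl group has left N8 and sits on C1. The bookkeeping of the step can be read directly from the two drawings. The bond C9-C1 forms. The bond C9-N8 breaks. The bond C4-N8 rises to a double bond, and C4-C1 drops to a single bond, while the terminal methylene group keeps its double bond to C1. C9 thus travels from one end of the three-atom chain N8, C4, C1 to the other, and at the saddle point the reacting atoms form a ring of four atoms.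

The saddle point and the minima on both sides of it were optimised at B3LYP-D3(BJ)/def2-SVP in the gas phase; each further level enters as a single point on those structures. What this case can show is limited to one matter. How high is the barrier of the migration, and by how much does the number differ when the level is exchanged? For what comes next, energies are given in electronic energy at B3LYP-D3(BJ)/def2-SVP in the gas phase, unless something else is named, and a barrier is counted from the minimum at the reactant end of the path.

The dispersion term can be taken by itself: at B3LYP-D3(BJ)/def2-SVP, in electronic energy, the D3(BJ) dispersion term moves the barrier, counted from the minimum at the reactant end of the path, by 0.1 kcal/mol, which counts as about the same. Two levels with another basis set remain. For the former of them, in electronic energy in the gas phase, the change from B3LYP-D3(BJ)/def2-SVP to M06-2X/def2-TZVP//B3LYP-D3(BJ)/def2-SVP raises the barrier, counted from the minimum at the reactant end of the path, by 3.3 kcal/mol. For the latter, in electronic energy in the gas phase, the change from B3LYP-D3(BJ)/def2-SVP to ωB97M-V/def2-TZVP//B3LYP-D3(BJ)/def2-SVP raises the barrier, counted from the minimum at the reactant end of the path, by 1.1 kcal/mol.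

With the shifts stated, the barriers themselves can be set side by side: keeping the structures of the saddle point and of the minima on both sides as B3LYP-D3(BJ)/def2-SVP gave them, the barrier in electronic energy above the minimum at the reactant end of the path in the gas phase is 49.0 kcal/mol at B3LYP-D3(BJ)/def2-SVP, 49.0 kcal/mol at B3LYP/def2-SVP, 52.3 kcal/mol at M06-2X/def2-TZVP and 50.2 kcal/mol at ωB97M-V/def2-TZVP.

There remains the energy balance between the two ends of the path, taken in the same order of levels. At the geometry's own level the calculation finds a -15.3 kcal/mol reaction energy in electronic energy between the minima at the two ends of the path at B3LYP-D3(BJ)/def2-SVP in the gas phase. Leaving out the dispersion term gives a -15.1 kcal/mol reaction energy in electronic energy between the minima at the two ends of the path at B3LYP/def2-SVP//B3LYP-D3(BJ)/def2-SVP in the gas phase. The third entry is a -12.3 kcal/mol reaction energy in electronic energy between the minima at the two ends of the path at M06-2X/def2-TZVP//B3LYP-D3(BJ)/def2-SVP in the gas phase. The series closes with a -14.0 kcal/mol reaction energy in electronic energy between the minima at the two ends of the path at ωB97M-V/def2-TZVP//B3LYP-D3(BJ)/def2-SVP in the gas phase.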